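Seeing `CC(C)C[C:3](=[O:2])/[CH:1]=[CH:4]\[O:6][SiH:7](C)C>>CC(C)C/[C:3]([O:2][SiH:7](C)C)=[CH:1]/[CH:4]=[O:6]`, the forecaster thought that the cis double bond C1-C4 would hold O2 and O6 near each other on one side of the chain. Now read the drawing with me. On the left, silicon sits on O6, and O2 is a carbonyl oxygen. On the right, silicon sits on O2, and O6 is a carbonyl oxygen. So O2-Si7 forms and O6-Si7 breaks. C3-C1 rises to a double bond, C4-O6 rises to a double bond, O2-C3 drops to a single bond, and C1-C4 drops to a single bond. As drawn, from left to right, this step is a 1,5-shift of a silyl group between the two oxygens of a silyl enol ether of a 1,3-dicarbonyl compound.

What should the transition state look like? The forecaster pictured silicon bridging both oxygens in one cyclic arrangement. It reasoned that silicon would expand its coordination and take the two oxygens into apical positions, though the latter is mistaken: in so small a ring the oxygens cannot both be apical. The forecaster argued that the step should be close to thermoneutral, because a silicon-oxygen bond would be made and another one lost. A nearly symmetric geometry would then be expected, with both silicon-oxygen distances stretched to similar values, since the supposedly apical bonds to silicon should be long. The forecaster expected O2-Si7 to be slightly longer than O6-Si7, since the step might run slightly uphill, but that reasoning has Hammond's postulate backwards: an uphill step points to a later transition state, with the forming bond the shorter one.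

And how high should the climb be? The forecaster reasoned that the oxygen lone pairs should stabilise the expanded valence and that silicon would have no need to invert. It concluded that the barrier would lie below those of shifts centred on carbon. The forecaster concluded that the transition state would be central.

Now you can turn to the calculation. The level is ωB97M-V/def2-TZVP//B3LYP-D3(BJ)/def2-SVP in the gas phase and the energies are given in electronic energy, unless something else is named; a barrier is counted from the reactant at its lowest located minimum. Compare the two sides of the drawing first: the calculation reports a reaction energy of 0.2 kcal/mol in electronic energy between the separate, relaxed molecules of the two sides at ωB97M-V/def2-TZVP//B3LYP-D3(BJ)/def2-SVP in the gas phase. How high is the climb between them? You are looking at a 7.5 kcal/mol barrier in electronic energy above the reactant at its lowest located minimum at ωB97M-V/def2-TZVP//B3LYP-D3(BJ)/def2-SVP in the gas phase. The blind forecast of 18.0 kcal/mol for the barrier in electronic energy above the reactant at its lowest located minimum at ωB97M-V/def2-TZVP//B3LYP-D3(BJ)/def2-SVP in the gas phase came out 10.5 kcal/mol too high.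

Where does silicon stand at the top? The saddle point is a true one, with a single imaginary frequency of 138i cm-1. Take the bond that breaks. The path opens with O6-Si7 at 1.72 Å at the reactant end of the path. The optimised structure then has O6-Si7 at 1.92 Å at the transition state. The forecast of 1.92 Å for O6-Si7 came out exactly right, which counts as a hit. Now take the bond that forms. The path closes with O2-Si7 at 1.71 Å at the product end of the path. Back at the top, you find O2-Si7 at 1.93 Å at the transition state. The forecast of 1.97 Å for O2-Si7 came out 0.04 Å too long, which counts as a hit.

How far have the bonds come? By bond order is meant the Wiberg bond order in the IAO basis, by charge the IAO charge, at B3LYP-D3(BJ)/def2-SVP. The two bonds to silicon show an O2-Si7 bond order of 0.45 at the transition state and an O6-Si7 bond order of 0.45. Along the chain you read a C3-C1 bond order of 1.32 and a C1-C4 bond order of 1.41. The two carbon-oxygen bonds stand at a C4-O6 bond order of 1.42 and an O2-C3 bond order of 1.42.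

And the charges? You begin with a charge of -0.52 e on O6 at the reactant end of the path and a charge of -0.45 e on O2, and silicon carries a charge of 1.15 e on Si7. The top of the path has a charge of -0.46 e on O6 at the transition state, a charge of -0.46 e on O2 and a charge of 1.13 e on Si7.

Now put the bond changes on a common scale. O2-Si7 stands at 61% of its change in bond order, and O6-Si7 stands at 37% of its change in bond order. The two forming and breaking bonds have made 49% of their change in bond order on average. The calculation also assigns a synchronicity of 0.76 at the transition state. The blind forecast that the transition state would be central holds: this is a central transition state.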